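Student: In `O[C@H:7]1C[O:5][C:6]1=[O:9]>>[O+:9]#[C-:6].O[C@H:7]1C[O:5]1`, which bonds change, and how far has each come at the saddle point?

Look at the drawn reactant, `O[C@H:7]1C[O:5][C:6]1=[O:9]`. It is a four-membered ring. The carbonyl carbon C6 carries the double-bonded O9 and is bonded to the ring oxygen O5 on one side and to C7 on the other. C7 bears a hydroxyl group and a hydrogen. A methylene carbon joins C7 and O5 and takes no part in the change. On the product side you find `[O+:9]#[C-:6]` and the three-membered ring `O[C@H:7]1C[O:5]1`. So C7-C6 breaks, O5-C6 breaks, and C7-O5 forms. C6 keeps only O9.

What would one expect from the structures alone? The forecaster reasoned that O5 would have to swing onto C7 from an awkward side, with much distortion. It thought that such an unassisted loss of a small molecule should be very costly. The forecaster argued that the hydroxyl group on C7 could steady positive charge growing there, so that the cost should come down somewhat. On geometry, the forecaster pictured C6 hinged on O5 while O5 swings toward C7. It expected O5-C6 to be clearly stretched and C7-O5 to have drawn in markedly. The forecaster judged that the stretched O5-C6 would be further along than the closing C7-O5.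

The data set of Grambow, Pattanaik and Green reports no path followed down from this saddle point; it checked that the motion of the imaginary mode fits the bonds that change. The saddle point and the energies at ωB97X-D3/def2-TZVP are the set's: electronic energies in the gas phase, each side as the set optimised it, the molecules of a side together as one complex. Ours, at B3LYP-D3(BJ)/def2-SVP on the set's geometries, are the bond orders (Wiberg, IAO basis), the IAO charges and any energy named at that level.

Now the three distances among C6, C7 and O5. The optimised saddle point has 2.24 Å for C7-O5 and 2.59 Å for C7-C6 and 2.27 Å for O5-C6 at the transition state. For reference, the ring has C7-C6 at 1.53 Å in the reactant and O5-C6 at 1.36 Å, and the closed three-membered ring has C7-O5 at 1.41 Å in the products' complex. For the closing contact, the blind forecast of 1.75 Å for C7-O5 at the transition state came out 0.49 Å too short. The forecast of 1.85 Å for O5-C6 came out 0.42 Å too short.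

How far has each bond come? On the shares of change: C7-C6 has made 88% of its change in bond order, and at the transition state, C7-O5 is less advanced than C7-C6. The ring oxygen's two bonds: the blind forecast that O5-C6 would be further along than C7-O5 at the transition state holds: at the transition state, O5-C6 is further along than C7-O5; by the shares of their change, 78% for O5-C6 and 28% for C7-O5. The carbonyl bond shows a C6-O9 bond order of 2.40. As a whole, on average the three forming and breaking bonds stand at 65% of their change in bond order, and the transition state is late.

Where does the charge sit? O5 carries a charge of -0.35 e on O5 in the reactant and a charge of -0.61 e on O5 at the transition state. C7 carries a charge of 0.02 e on C7 in the reactant and a charge of 0.25 e on C7 at the transition state.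

Only now the energies. The calculation finds a barrier above the reactant that comes to 76.0 kcal/mol. Concerning that height, the blind forecast of 85.0 kcal/mol for the barrier came out 9.0 kcal/mol too high. The two sides differ by a reaction energy of 22.5 kcal/mol. For the way back there is a reverse barrier above the products' complex that comes to 53.5 kcal/mol.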